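`C/[N:6]=[CH:7]/[CH:9]=[C:5](/C=O)[CH3:1]>>C[NH:6]/[CH:7]=[CH:9]\[C:5](C=O)=[CH2:1]`

`C/[N:6]=[CH:7]/[CH:9]=[C:5](/c1cccc([N+](=O)[O-])c1)[CH3:1]>>C[NH:6]/[CH:7]=[CH:9]\[C:5](c1cccc([N+](=O)[O-])c1)=[CH2:1]`

Each of the two reactions drawn here, read from left to right, is a [1,5] sigmatropic shift of hydrogen from a methyl group, cis to the imine carbon and facing the lone pair of nitrogen, to the nitrogen of a 1-azadiene, giving a dienamine.

Common to both members is the reacting chain of N6, C7, C9, C5 and C1, with H1 on C1. In each reactant, N6 carries a methyl group and is double-bonded to C7; C7 is singly bonded to C9; C9 is double-bonded to C5; and C5 bears the methyl carbon C1, which holds H1. Each reactant is thus an imine with a carbon-carbon double bond attached at its imine carbon. One bond forms, H1-N6, and one breaks, H1-C1, in the same step. As drawn, C1-C5 rises to a double bond, C9-C7 rises to a double bond, C5-C9 drops to a single bond and C7-N6 drops to a single bond.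

The two members differ in one group, the substituent on C5. In the formyl member, this is a formyl group, attached through its carbonyl carbon. In the 3-nitrophenyl member, it is a benzene ring attached through one ring carbon, with a nitro group meta to that attachment. C5 is an end of neither the bond that forms nor the bond that breaks; it stands next to C1, the carbon that loses H1.

Each product is a dienamine. N6 now bears the former H1, its methyl group and C7; C7 is double-bonded to C9; C9 is singly bonded to C5; and C5 carries the varied group and the methylene carbon C1.

Every barrier below is an electronic energy in the gas phase; the geometries come from B3LYP-D3(BJ)/def2-SVP for both levels; either member's barrier starts from the reactant at its lowest located minimum; two barriers that lie 1.0 kcal/mol or less apart count as too close to call.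

The barriers at B3LYP/def2-SVP are 28.1 kcal/mol for the formyl member and 24.8 kcal/mol for the 3-nitrophenyl member, a gap of 3.3 kcal/mol with the 3-nitrophenyl member as the lower.

For the formyl member the barrier at B3LYP-D3(BJ)/def2-SVP is 27.5 kcal/mol, for the 3-nitrophenyl member it is 24.2 kcal/mol: the 3-nitrophenyl member has the lower barrier, by 3.3 kcal/mol.

Going from B3LYP/def2-SVP to B3LYP-D3(BJ)/def2-SVP, the barrier of the formyl member moves by -0.6 kcal/mol, that of the 3-nitrophenyl member by -0.6 kcal/mol; the gap, the 3-nitrophenyl member's barrier less the formyl member's, stays at -3.3 kcal/mol: unchanged to the tenth.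

Taking the counted pairs of the class together, 163 pairs of 135 reactions, 0.6 kcal/mol is the median size of a barrier's move and 0.2 kcal/mol that of a gap's; eight of ten gaps move by 0.5 kcal/mol or less; where the gap is called at B3LYP/def2-SVP, in 98 pairs, the order holds at B3LYP-D3(BJ)/def2-SVP in 89, turns in none and is too close to call in 9; this pair is one of those counted.

For a further pair of this class, what the gap is at B3LYP/def2-SVP serves as the estimate at B3LYP-D3(BJ)/def2-SVP, and eight of ten stay within 0.5 kcal/mol of that; against a gap's 0.2 kcal/mol, a barrier's own median move is 0.6 kcal/mol: twice as much or more; none of these numbers says how accurate either level is.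

For this pair the gap's move is 0.0 kcal/mol: within the 0.5 kcal/mol that covers eight cases of ten; the order of the two holds, with the 3-nitrophenyl member the lower at B3LYP/def2-SVP as at B3LYP-D3(BJ)/def2-SVP.

How often such an estimate holds was counted on some computed cases of the class; for further cases it may hold less often.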